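Problem. The four-membered ring ketone `O=C1CC[C@@H]1O` falls apart into `C=C` and `O=C=CO`: `O=[C:1]1[CH2:9][CH2:2][C@@H:8]1O>>[CH2:9]=[CH2:2].O=[C:1]=[CH:8]O`. At B3LYP-D3(BJ)/def2-SVP in the gas phase, what is the barrier, as electronic energy counted from the minimum at the reactant end of the path? How long is each of the two breaking bonds at the transition state?

Solution. What has to be known at the outset? The drawn structures say that C8-C2 breaks and C9-C1 breaks, while the four reacting atoms make up the ring itself. C8 bears the hydroxyl group and C1 is the carbonyl carbon.

Do the two bonds stretch alike? The forecaster reasoned that opening at C8 should be helped by the hydroxyl oxygen and the neighbouring carbonyl group, so that this bond would be the more stretched one at the saddle point, while the bond at the carbonyl carbon should trail, its cleavage being a consequence of the cumulene forming at C1. What does this level of theory give? The saddle point shows C8-C2 at 2.71 Å and C9-C1 at 2.05 Å at the transition state. For the bond at the hydroxyl-bearing carbon, the forecast of 2.20 Å for C8-C2 came out 0.51 Å too short. For the other, the forecast of 1.95 Å for C9-C1 came out 0.10 Å too short, which counts as a hit. The bond orders answer the same question: the Wiberg bond order (IAO basis) of C9-C1 at the transition state, 0.33, is larger than that of C8-C2, 0.12.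

What about the height? The forecaster expected the hydroxyl group to ease the fragmentation somewhat relative to the parent ring ketone, and a hybrid functional in a small basis to give a slightly reduced value. On the energy, the blind forecast of 48.0 kcal/mol for the barrier in electronic energy above the minimum at the reactant end of the path came out 1.3 kcal/mol too high, which counts as a hit.

To sum up, the barrier is 46.7 kcal/mol in electronic energy, counted from the reactant, at B3LYP-D3(BJ)/def2-SVP in the gas phase. At the saddle point C8-C2 is 2.71 Å and C9-C1 is 2.05 Å.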